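`C[C:2]1(C)[CH:1]=[C:3](c2ccc(Br)cc2)[CH:8]=[CH:5][S:6]1>>C[C:2](C)=[CH:1]/[C:3](c1ccc(Br)cc1)=[CH:8]\[CH:5]=[S:6]`

`C[C:3]1=[CH:1][C:2](C)(C)[S:6][CH:5]=[CH:8]1>>C/[C:3]([CH:1]=[C:2](C)C)=[CH:8]/[CH:5]=[S:6]`

Each of the two reactions drawn here, read from left to right, is a six-electron ring opening of a 2H-thiopyran, in which the bond from sulfur to the saturated ring carbon breaks, to an open-chain thiocarbonyl compound with a cis middle double bond.

Same in both: a ring of six atoms with one sulfur, two methyl groups on the saturated carbon, and two ring double bonds. Going round from sulfur, the ring runs S6, C2, C1, C3, C8, C5 and back to S6. C2 carries the two methyl groups; C1, C8 and C5 carry one hydrogen each. As drawn, the double bonds are C1-C3 and C8-C5.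

One bond breaks, S6-C2, and no bond forms. The ring opens there and the double bonds shift along the chain: C2-C1 rises to a double bond, C1-C3 drops to a single bond, C3-C8 rises to a double bond, C8-C5 drops to a single bond, and S6-C5 rises to a double bond.

The one change sits on C3. In the 4-bromophenyl member, C3 carries a benzene ring with bromine at its para position; in the methyl member, C3 carries a methyl group. C3 is a ring atom whose two ring bonds change order, but it belongs to neither end of the breaking bond and is next to neither end: C1 lies between it and C2, and C8 and C5 lie between it and S6.

Each product is an open chain of the same six atoms, with S6 at one end, on C5, and C2 with its two methyl groups at the other. The varied group stays on C3.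

Both kinds of energy rest on the geometries computed at B3LYP-D3(BJ)/def2-SVP, and the harmonic frequencies are computed there too; no lower barrier is named where the two lie within 1.0 kcal/mol; the zero of both barriers is the reactant at its lowest located minimum; the barriers are given at B3LYP-D3(BJ)/def2-SVP, in the gas phase, all of them; 298.15 K and 1 atm, ideal gas, are the conditions of the free energies.

In electronic energy, the 4-bromophenyl member has a barrier of 23.6 kcal/mol and the methyl member one of 22.6 kcal/mol; at 1.0 kcal/mol apart the two are too close to call.

The barriers in free energy are 21.9 kcal/mol for the 4-bromophenyl member and 20.4 kcal/mol for the methyl member: the two lie 1.5 kcal/mol apart, and the methyl member has the lower barrier.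

The 4-bromophenyl member's barrier moves by -1.7 kcal/mol from electronic energy to free energy, the methyl member's by -2.2 kcal/mol; the gap between the two, counted as the methyl member's barrier less the 4-bromophenyl member's, changes from -1.0 kcal/mol to -1.5 kcal/mol, by 0.5 kcal/mol.

Among 263 counted pairs that 242 reactions of the class form, barriers move by 1.6 kcal/mol in the median, gaps by 0.2 kcal/mol, each taken without its sign; in eight of ten pairs the gap moves by 0.7 kcal/mol at most; of the 160 pairs whose gap is called in electronic energy, the order in free energy is the same in 150, the reverse in none and too close to call in 10; this pair is one of those counted.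

Turning to a further pair of the class, the estimate of the gap in free energy is the gap in electronic energy, to within 0.7 kcal/mol in eight cases of ten; a single barrier is another matter: its median move, 1.6 kcal/mol, is at least twice the gap's, 0.2 kcal/mol; these numbers leave aside how near the harmonic treatment comes to the truth.

For this pair the gap's move is 0.5 kcal/mol: within the 0.7 kcal/mol that covers eight cases of ten; too close to call in electronic energy, the pair's order is called in free energy: the methyl member has the lower barrier.

How often such an estimate holds was counted on some computed cases of the class; for further cases it may hold less often.

With the geometries unchanged, a better level, ωB97M-V/def2-TZVP, gives electronic barriers of 32.0 kcal/mol for the 4-bromophenyl member and 30.6 kcal/mol for the methyl member.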